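`C#C[C:2]#[C:5][C@H:6]1CO1`

Student: How high is the barrier for moving H6 from C6 to C5 in `C#C[C:2]#[C:5][C@H:6]1CO1`, and what does the transition state look like?

Tutor: Let us begin with somebody who saw only the drawn structures. On seeing them, the forecaster thought of a hydrogen shift between two neighbouring carbon atoms. The drawing itself says this much: H6 sits on C6, a carbon of the three-membered ring with oxygen, and C6 is joined to C5, a carbon of the triple bond. C6-H6 breaks and C5-H6 forms. In the product `C#C[C-:2]=[CH:5][C:6]1=[O+]C1` a negative formal charge stands on C2 and a positive one on the ring oxygen. The three reacting atoms, C5, C6 and H6, form a three-membered ring at the transition state.

The forecaster reasoned that a product with separated charges should lie high above the neutral reactant in the gas phase. It reasoned that a climb of that kind should give a late transition state. The forecaster pictured the hydrogen bridging the two carbon atoms, and it expected the hydrogen to be closer to its destination than to its origin. The forming bond should then be stretched only somewhat beyond a normal bond between carbon and hydrogen, and the breaking bond was expected to be clearly extended. For the barrier, the forecaster argued that two costs would combine: the cost of passing through the bridged arrangement while the pi system is rebuilt, and the cost of creating the charges. The forecaster thought that the ring oxygen and the second alkyne would help, but it judged that this help would not be enough to make the shift easy. A very high barrier was therefore expected.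

Now to the geometry of the saddle point. H6 starts with C6-H6 at 1.10 Å at the reactant end of the path. The calculation gives 1.24 Å for C5-H6 and 1.52 Å for C6-H6 at the transition state, and the saddle point has a single imaginary frequency of 1016i cm-1. Along the way the path has a single stage.

How far have the bonds changed there? A word on the measures: charges are IAO charges and bond orders are Wiberg bond orders in the IAO basis, at B3LYP-D3(BJ)/def2-SVP. The calculation finds that C5-H6 stands at 56% of its change in bond order at the transition state and that C6-H6 stands at 65% of its change in bond order. The charges at the saddle point come out as 0.23 e on C6 and -0.18 e on C5.

Next comes your question about the height. On convention: unless something else is named, an energy here is an electronic energy at ωB97M-V/def2-TZVP on geometries from B3LYP-D3(BJ)/def2-SVP in the gas phase, and a barrier is counted from the minimum at the reactant end of the path. The calculation gives a barrier of 79.5 kcal/mol in electronic energy above the minimum at the reactant end of the path at ωB97M-V/def2-TZVP//B3LYP-D3(BJ)/def2-SVP in the gas phase. Between the two ends it gives a reaction energy of 42.2 kcal/mol in electronic energy between the minima at the two ends of the path at ωB97M-V/def2-TZVP//B3LYP-D3(BJ)/def2-SVP in the gas phase.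

What became of each guess? On the forming bond: the blind forecast of 1.30 Å for C5-H6 at the transition state came out 0.06 Å too long, which counts as a hit. On the breaking bond: the forecast of 1.50 Å for C6-H6 came out 0.02 Å too short, which counts as a hit. On the place of the saddle point along the path: the blind forecast that the transition state would be late holds: the transition state is late. On the height: the blind forecast of 75.0 kcal/mol for the barrier in electronic energy above the minimum at the reactant end of the path at ωB97M-V/def2-TZVP//B3LYP-D3(BJ)/def2-SVP in the gas phase came out 4.5 kcal/mol too low.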